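`[H]/[N:4]=[CH:3]/OCC(N)=O`

Three atoms make the ring at the saddle point: C3, N4 and H3. That is all the room this step has. I start from `[H]/[N:4]=[CH:3]/OCC(N)=O`. C3 carries H3, it is double-bonded to N4, and its third neighbour is the ether oxygen that leads on to the methylene group and the amide group. N4 already bears one hydrogen.

Now the product, `NC(=O)CO[C-:3]=[NH2+:4]`. The former H3 sits on N4. So C3-H3 breaks and N4-H3 forms, in the same step. The hydrogen moves from one atom to its direct neighbour. N4 now bears two hydrogens and a formal positive charge. C3 is left with two neighbours and a formal negative charge. The ether oxygen, the methylene group and the amide group are drawn the same on both sides. I leave them alone.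

What is open? How high is the saddle point above the reactant minimum? How much energy separates the two minima? And how much do these numbers move when the level changes while the structures stay as they were found?

I fix the convention before any energy: barriers are counted from the minimum at the reactant end of the path; unless something else is named they are given in electronic energy, in the gas phase, at B3LYP-D3(BJ)/def2-SVP. All structures come from that optimisation, and every other level is a single point on them.

I take the geometry's own level to begin with. For the climb the calculation gives an 84.3 kcal/mol barrier in electronic energy above the minimum at the reactant end of the path at B3LYP-D3(BJ)/def2-SVP in the gas phase. For the step as a whole it gives a 32.5 kcal/mol reaction energy in electronic energy between the minima at the two ends of the path at B3LYP-D3(BJ)/def2-SVP in the gas phase.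

Next level in the row. Here the calculation gives an 83.8 kcal/mol barrier in electronic energy above the minimum at the reactant end of the path at M06-2X/def2-TZVP//B3LYP-D3(BJ)/def2-SVP in the gas phase. Across the step it gives a 30.2 kcal/mol reaction energy in electronic energy between the minima at the two ends of the path at M06-2X/def2-TZVP//B3LYP-D3(BJ)/def2-SVP in the gas phase. As for the shift, set against B3LYP-D3(BJ)/def2-SVP, M06-2X/def2-TZVP//B3LYP-D3(BJ)/def2-SVP moves the barrier, counted from the minimum at the reactant end of the path, by 0.6 kcal/mol, which counts as about the same, both in electronic energy in the gas phase.

Then the remaining level. I note the energy of the step before the climb: the calculation gives a 29.5 kcal/mol reaction energy in electronic energy between the minima at the two ends of the path at ωB97M-V/def2-TZVP//B3LYP-D3(BJ)/def2-SVP in the gas phase. For the saddle point it gives an 82.1 kcal/mol barrier in electronic energy above the minimum at the reactant end of the path at ωB97M-V/def2-TZVP//B3LYP-D3(BJ)/def2-SVP in the gas phase. As for the shift here, set against B3LYP-D3(BJ)/def2-SVP, ωB97M-V/def2-TZVP//B3LYP-D3(BJ)/def2-SVP lowers the barrier, counted from the minimum at the reactant end of the path, by 2.2 kcal/mol, both in electronic energy in the gas phase.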